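Question: for the step `ClC=[C:3]=[O:2].CC(C)[CH:8]=[C:1]=O>>CC(C)[C@@H:8]1/[C:3](=C/Cl)[O:2][C:1]1=O`, how high is the barrier at the level of the geometries, and how far does each other level differ from it?

In `[O:2]=[C:3]=CCl`, a chlorine and a hydrogen sit on the terminal carbon next to C3, the central ketene carbon, and C3 carries O2. In `CC(C)[CH:8]=[C:1]=O`, an isopropyl group and a hydrogen sit on C8, which is double-bonded to C1, the central carbon of that ketene, and C1 carries its own oxygen. The product as drawn contains a four-membered ring with one oxygen in it. Two bonds form, C8-C3 and C1-O2, and C8-C1 and C3-O2 each drop to a single bond. The chlorine ends up on the exocyclic carbon double-bonded to C3, the isopropyl group stays on C8, and C1 remains a carbonyl carbon. As drawn, from left to right, this step is a [2+2] cycloaddition of two ketenes to a 4-alkylidene beta-lactone (the diketene type).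

The saddle point and the minima on both sides were optimised at B3LYP-D3(BJ)/def2-SVP, and every other level here is a single point on those geometries. What height does the saddle point have at the level of its own optimisation, and what energy separates the two sides? The level is B3LYP-D3(BJ)/def2-SVP in the gas phase and the energies are given in electronic energy, unless something else is named; a barrier is counted from the separated molecules. The step has a barrier of 10.3 kcal/mol in electronic energy above the separated molecules at B3LYP-D3(BJ)/def2-SVP in the gas phase. Its two sides are separated by a -36.7 kcal/mol reaction energy in electronic energy between the separate, relaxed molecules of the two sides at B3LYP-D3(BJ)/def2-SVP in the gas phase.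

What do the other levels give? The opening single point keeps the basis set and changes the method. The calculation now has a barrier of 16.3 kcal/mol in electronic energy above the separated molecules at B3LYP/def2-SVP//B3LYP-D3(BJ)/def2-SVP in the gas phase. For the two sides it has a -31.7 kcal/mol reaction energy in electronic energy between the separate, relaxed molecules of the two sides at B3LYP/def2-SVP//B3LYP-D3(BJ)/def2-SVP in the gas phase. In electronic energy in the gas phase, the change from B3LYP-D3(BJ)/def2-SVP to B3LYP/def2-SVP//B3LYP-D3(BJ)/def2-SVP raises the barrier, counted from the separated molecules, by 6.0 kcal/mol.

The next single point keeps the method of the geometries and changes the basis set. This calculation arrives at a barrier of 7.6 kcal/mol in electronic energy above the separated molecules at B3LYP-D3(BJ)/6-31G(d)//B3LYP-D3(BJ)/def2-SVP in the gas phase. The two sides stand apart by a -38.7 kcal/mol reaction energy in electronic energy between the separate, relaxed molecules of the two sides at B3LYP-D3(BJ)/6-31G(d)//B3LYP-D3(BJ)/def2-SVP in the gas phase. In electronic energy in the gas phase, the change from B3LYP-D3(BJ)/def2-SVP to B3LYP-D3(BJ)/6-31G(d)//B3LYP-D3(BJ)/def2-SVP lowers the barrier, counted from the separated molecules, by 2.7 kcal/mol.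

Then method and basis set both change. The step here has a barrier of 6.8 kcal/mol in electronic energy above the separated molecules at PBE0-D3(BJ)/def2-TZVP//B3LYP-D3(BJ)/def2-SVP in the gas phase. Its two sides are separated by a -39.9 kcal/mol reaction energy in electronic energy between the separate, relaxed molecules of the two sides at PBE0-D3(BJ)/def2-TZVP//B3LYP-D3(BJ)/def2-SVP in the gas phase. In electronic energy in the gas phase, the change from B3LYP-D3(BJ)/def2-SVP to PBE0-D3(BJ)/def2-TZVP//B3LYP-D3(BJ)/def2-SVP lowers the barrier, counted from the separated molecules, by 3.4 kcal/mol.

Two levels remain, one method on two basis sets. The saddle point stands at a barrier of 11.4 kcal/mol in electronic energy above the separated molecules at ωB97X-D/def2-SVP//B3LYP-D3(BJ)/def2-SVP in the gas phase. Between the two sides lies a -42.1 kcal/mol reaction energy in electronic energy between the separate, relaxed molecules of the two sides at ωB97X-D/def2-SVP//B3LYP-D3(BJ)/def2-SVP in the gas phase. In electronic energy in the gas phase, the change from B3LYP-D3(BJ)/def2-SVP to ωB97X-D/def2-SVP//B3LYP-D3(BJ)/def2-SVP raises the barrier, counted from the separated molecules, by 1.1 kcal/mol.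

The final single point keeps that method and changes the basis set. The computed step has a barrier of 11.9 kcal/mol in electronic energy above the separated molecules at ωB97X-D/def2-TZVP//B3LYP-D3(BJ)/def2-SVP in the gas phase. It comes with a -36.1 kcal/mol reaction energy in electronic energy between the separate, relaxed molecules of the two sides at ωB97X-D/def2-TZVP//B3LYP-D3(BJ)/def2-SVP in the gas phase. In electronic energy in the gas phase, the change from B3LYP-D3(BJ)/def2-SVP to ωB97X-D/def2-TZVP//B3LYP-D3(BJ)/def2-SVP raises the barrier, counted from the separated molecules, by 1.6 kcal/mol.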